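Five atoms make up the ring in which the bonds change at the saddle point of `c1ccc([N-:7][N+:5]#[CH:1])cc1.CO[C:8]#[CH:9]>>CO[c:8]1[cH:1][n:5][n:7](-c2ccccc2)[cH:9]1`: C1, N5 and N7 from one molecule, C8 and C9 from the other.

Reading the left side, `[CH:1]#[N+:5][N-:7]c1ccccc1` is a chain of C1, N5 and N7, with a formal positive charge on N5, a formal negative charge on N7 and a phenyl ring on N7. Its partner `[CH:9]#[C:8]OC` carries a methoxy group on C8 and a hydrogen on C9. On the right side, in `CO[c:8]1[cH:1][n:5][n:7](-c2ccccc2)[cH:9]1`, C1 is bonded to C8 and N7 is bonded to C9, so two bonds form: C1-C8 and N7-C9. C1-N5 and C8-C9 are drawn as triple bonds on the left and stand as ring bonds on the right.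

The step drawn here, read from left to right, is a 1,3-dipolar cycloaddition of a nitrile imine to an alkyne.

On which structures do the energies stand? The saddle point and the minima on both sides were optimised at B3LYP-D3(BJ)/def2-SVP in gas phase, and this is the geometry's own level. Each further level, B3LYP/6-31G(d), M06-2X/def2-TZVP and PBE0-D3(BJ)/def2-TZVP, is a single point on those structures.

Three things are open now. What does a change of level do to the barrier? How high is the barrier at each level? What energy separates the two sides of the reaction? For all of these, unless the sentence names something else, read every energy as electronic energy at B3LYP-D3(BJ)/def2-SVP in the gas phase and every barrier as measured from the separated molecules.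

What does the step from the geometry's own level to B3LYP/6-31G(d) do to the barrier? In electronic energy in the gas phase, the change from B3LYP-D3(BJ)/def2-SVP to B3LYP/6-31G(d)//B3LYP-D3(BJ)/def2-SVP raises the barrier, counted from the separated molecules, by 3.1 kcal/mol.

And the step to M06-2X/def2-TZVP? In electronic energy in the gas phase, the change from B3LYP-D3(BJ)/def2-SVP to M06-2X/def2-TZVP//B3LYP-D3(BJ)/def2-SVP raises the barrier, counted from the separated molecules, by 4.5 kcal/mol.

How high is the saddle point, then, level by level? The starting number from the calculation is a barrier of 5.8 kcal/mol above the separated molecules, in electronic energy at B3LYP-D3(BJ)/def2-SVP in the gas phase. The first single point gives a barrier of 8.9 kcal/mol above the separated molecules, in electronic energy at B3LYP/6-31G(d)//B3LYP-D3(BJ)/def2-SVP in the gas phase. Next comes a barrier of 10.3 kcal/mol above the separated molecules, in electronic energy at M06-2X/def2-TZVP//B3LYP-D3(BJ)/def2-SVP in the gas phase. The remaining single point gives a barrier of 6.9 kcal/mol above the separated molecules, in electronic energy at PBE0-D3(BJ)/def2-TZVP//B3LYP-D3(BJ)/def2-SVP in the gas phase.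

What remains is the energy between the two ends of the drawn reaction, the two starting molecules on one side and the ring product on the other. The optimised minima themselves yield a reaction energy of -112.1 kcal/mol between the separate, relaxed molecules of the two sides, in electronic energy at B3LYP-D3(BJ)/def2-SVP in the gas phase. The first single point on them gives a reaction energy of -108.0 kcal/mol between the separate, relaxed molecules of the two sides, in electronic energy at B3LYP/6-31G(d)//B3LYP-D3(BJ)/def2-SVP in the gas phase. Next comes a reaction energy of -110.0 kcal/mol between the separate, relaxed molecules of the two sides, in electronic energy at M06-2X/def2-TZVP//B3LYP-D3(BJ)/def2-SVP in the gas phase. The remaining single point gives a reaction energy of -116.4 kcal/mol between the separate, relaxed molecules of the two sides, in electronic energy at PBE0-D3(BJ)/def2-TZVP//B3LYP-D3(BJ)/def2-SVP in the gas phase.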